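`C[N+:4](=[CH2:2])[CH-:7]/[CH:10]=[C:8](/C1CC1)[CH3:9]`

At the reactant end of the path stands an open-chain ylide, with a formal positive charge on N4 and a formal negative charge on C7. The only ring in it is the cyclopropyl group on C8, and that ring is drawn alike on both sides. The step as drawn runs `C[N+:4](=[CH2:2])[CH-:7]/[CH:10]=[C:8](/C1CC1)[CH3:9]>>C[N:4]([CH3:2])/[CH:7]=[CH:10]\[C:8](C1CC1)=[CH2:9]`.

The step drawn here, read from left to right, is a [1,6] shift of hydrogen from a methyl group, cis to the dipole on the far carbon of the vinyl group, to the methylene end of a vinyl azomethine ylide, giving an N-methyl-1-aminodiene.

Read the left side atom by atom. N4 carries a methyl group, is double-bonded to C2 and is singly bonded to C7. C2 is the methylene end. C7 is bonded to C10, C10 is double-bonded to C8, and C8 also holds C9, a methyl carbon that bears H9. On the right side, the former H9 stands on C2, which is now a methyl carbon on N4, and C9 is a methylene carbon double-bonded to C8. N4 and C7 carry no formal charge there.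

H9-C9 breaks and H9-C2 forms. The heavy atoms keep their neighbours, and the drawn bond orders shift along the chain: N4-C2 drops to a single bond, C8-C10 drops to a single bond, C10-C7 rises to a double bond, and C9-C8 rises to a double bond. Counted along C9, C8, C10, C7, N4 and C2, the chain that H9 spans has six atoms.

The atom to watch from here on is H9. Unless something else is named, barriers are counted from the minimum at the reactant end of the path and given in electronic energy, in the gas phase, at B3LYP-D3(BJ)/def2-SVP. Bond orders are Wiberg bond orders in the IAO basis. What lengths and bond orders do H9-C2 and H9-C9 have near the start of the stretch in which the bonds change? 1% into the stretch of the path in which the bonds change, the electronic energy at B3LYP-D3(BJ)/def2-SVP in the gas phase stands at 0.9 kcal/mol above the minimum at the reactant end of the path; H9-C2 is 1.96 Å long (bond order 0.10), H9-C9 is 1.13 Å long (0.84).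

The path has a single stage. How far along that stretch does the transition state lie? The transition state is reached at 42% of the stretch of the path in which the bonds change.

How high is the barrier at that saddle point? The calculation finds a 3.5 kcal/mol barrier at B3LYP-D3(BJ)/def2-SVP in the gas phase, in electronic energy, above the minimum at the reactant end of the path. Beside it stands a 6.4 kcal/mol barrier at ωB97M-V/def2-TZVP//B3LYP-D3(BJ)/def2-SVP in the gas phase, in electronic energy, above the minimum at the reactant end of the path.

How far have the bond changes come there, taken over all of them? Judged by how far the bond changes have come at the transition state, 34% on average (under 40% early, over 60% late), the transition state is early; the per cent of the stretch says where it lies on the way, which is another measure.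

Back to H9 at the saddle point. What lengths and bond orders do H9-C2 and H9-C9 have there? 42% into the stretch of the path in which the bonds change, the electronic energy at B3LYP-D3(BJ)/def2-SVP in the gas phase stands at 3.5 kcal/mol above the minimum at the reactant end of the path; H9-C2 is 1.52 Å long (bond order 0.35), H9-C9 is 1.28 Å long (0.58). At 42% of that stretch the path is not yet at its end: the energy there lies 26.0 kcal/mol above the minimum at the product end of the path. The step has a reaction energy of -22.5 kcal/mol at B3LYP-D3(BJ)/def2-SVP in the gas phase, in electronic energy, between the minima at the two ends of the path.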